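`C[CH2:8][OH:4].COc1ccccc1[C:1](C(F)F)=[O:7]`

What does the exchange of one group on C1 do to a hydrogen transfer between an alcohol and a ketone? The 2-methoxyphenyl member is drawn as `C[CH2:8][OH:4].COc1ccccc1[C:1](C(F)F)=[O:7]>>C[CH:8]=[O:4].COc1ccccc1[C@H:1](C(F)F)[OH:7]`, and the ethyl member as `C[CH2:8][OH:4].CC[C:1](C(F)F)=[O:7]>>C[CH:8]=[O:4].CC[C@H:1](C(F)F)[OH:7]`. In both, the alcohol `C[CH2:8][OH:4]` is the source of the two hydrogens: H8 moves from C8 to C1, and H4 moves from O4 to O7. H8-C1 and H4-O7 form, while H8-C8 and O4-H4 break. C1-O7 drops to a single bond, and C8-O4 rises to a double bond.

The group that varies sits directly on C1, an atom that gains a bond. Both members keep the difluoromethyl group on that carbon. Two things have to be known. Does this exchange alter the barrier, and does anything at the transition state differ with it?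

Any height needs its terms: unless something else is named, barriers are counted from the separated molecules and given in electronic energy, in the gas phase, at ωB97M-V/def2-TZVP//B3LYP-D3(BJ)/def2-SVP. For the barrier itself, from the 2-methoxyphenyl member to the ethyl member the barrier in electronic energy above the separated molecules at ωB97M-V/def2-TZVP//B3LYP-D3(BJ)/def2-SVP in the gas phase goes up by 3.7 kcal/mol, from 24.6 kcal/mol to 28.3 kcal/mol.

That number leaves the saddle points still to be inspected, and talk of how far a bond has come needs a measure: the bond orders are of Wiberg's kind, in the IAO basis, at B3LYP-D3(BJ)/def2-SVP. Start with H8-C1, on the carbon that carries the varied group: does it stand at the same point in both members? Then H4-O7, on the oxygen attached to that carbon. Then the two bonds on the alcohol side, H8-C8 and O4-H4: does an exchange on C1 reach them? Side by side, the two members are about the same in the H8-C1 distance, the H4-O7 distance, the H8-C8 distance, the O4-H4 distance, the mean share of their change in bond order that the four forming and breaking bonds have made and the synchronicity, all at the transition state.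

Within the 2-methoxyphenyl member, is any one bond out in front? At the transition state of the 2-methoxyphenyl member, H8-C1, H4-O7, H8-C8 and O4-H4 are about equally far along. And in the other member? H8-C1, H4-O7, H8-C8 and O4-H4 are about equally far along at the transition state of the ethyl member. Where on the path do the saddle points stand? In the calculation, the transition state is central in both members.

Next, the end of the step, with the aldehyde and the new alcohol apart. The 2-methoxyphenyl member comes to a reaction energy for the 2-methoxyphenyl member of -4.8 kcal/mol in electronic energy between the separate, relaxed molecules of the two sides at ωB97M-V/def2-TZVP//B3LYP-D3(BJ)/def2-SVP in the gas phase. The ethyl member comes to a reaction energy for the ethyl member of -3.8 kcal/mol in electronic energy between the separate, relaxed molecules of the two sides at ωB97M-V/def2-TZVP//B3LYP-D3(BJ)/def2-SVP in the gas phase.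

How far does the effect on the barrier hang on the level of theory? The barrier in electronic energy above the separated molecules at B3LYP-D3(BJ)/def2-SVP in the gas phase for the ethyl member, 19.0 kcal/mol, is higher than that for the 2-methoxyphenyl member, 15.9 kcal/mol.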